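In `CS[CH:9]=[C:2]=O` the reacting atom C9 carries a methylthio group and a hydrogen, and its neighbour C2 is the central carbon of the cumulated unit, doubly bonded to oxygen. In `[CH:7]1=[CH:1]OCCC1` the reacting atom C1 sits next to the ring oxygen of a six-membered ring, while C7 is joined to a methylene group of the same ring. The product `CS[C@@H:9]1[C:2](=O)[C@H:1]2OCCC[C@H:7]21` holds a four-membered ring joined to the six-membered one. To reach it, C9-C7 forms and C2-C1 forms, while C9-C2 drops to a single bond and C1-C7 drops to a single bond. There is one saddle point on this path, yet how many numbers can be called its barrier? How does the value depend on the kind of energy, and how on the starting point of the count?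

A convention comes before any value: energies are given in electronic energy at ωB97M-V/def2-TZVP//B3LYP-D3(BJ)/def2-SVP in the gas phase, unless something else is named, and a barrier is counted from the separated molecules. For this saddle point the calculation finds a barrier in electronic energy above the separated molecules at ωB97M-V/def2-TZVP//B3LYP-D3(BJ)/def2-SVP in the gas phase that comes to 27.4 kcal/mol. The kinds of energy are now taken in turn, beginning with the vibrational ground state. With that term included, the result is a barrier in electronic energy with zero-point energy above the separated molecules at ωB97M-V/def2-TZVP//B3LYP-D3(BJ)/def2-SVP in the gas phase that comes to 28.5 kcal/mol. The enthalpy of activation is the difference in heat content between the saddle point and the starting point, that is, the electronic energy with zero-point and thermal terms at the chosen temperature. The computed value is a barrier in enthalpy above the separated molecules at ωB97M-V/def2-TZVP//B3LYP-D3(BJ)/def2-SVP in the gas phase that comes to 27.8 kcal/mol. What does the step to free energy do? On the optimised geometries, going from electronic energy to free energy (harmonic, 1 atm) at B3LYP-D3(BJ)/def2-SVP in the gas phase raises the barrier, counted from the separated molecules, by 14.4 kcal/mol. The corresponding value for the saddle point is a barrier in free energy (harmonic, 1 atm) above the separated molecules at ωB97M-V/def2-TZVP//B3LYP-D3(BJ)/def2-SVP in the gas phase that comes to 41.8 kcal/mol. A different handling of the soft vibrations leads to a barrier in free energy (low modes after Grimme, 1 atm) above the separated molecules at ωB97M-V/def2-TZVP//B3LYP-D3(BJ)/def2-SVP in the gas phase that comes to 42.1 kcal/mol. A change of standard state then leaves a barrier in free energy (low modes after Grimme, 1 M) above the separated molecules at ωB97M-V/def2-TZVP//B3LYP-D3(BJ)/def2-SVP in the gas phase that comes to 40.3 kcal/mol.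

From where else can the count begin? With the other starting point, the same saddle point has a barrier in electronic energy above the complex of the two partners at ωB97M-V/def2-TZVP//B3LYP-D3(BJ)/def2-SVP in the gas phase that comes to 31.8 kcal/mol. With the soft vibrations treated as above, it has a barrier in free energy (low modes after Grimme, 1 atm) above the complex of the two partners at ωB97M-V/def2-TZVP//B3LYP-D3(BJ)/def2-SVP in the gas phase that comes to 34.1 kcal/mol. How far apart do the two zeros lie on the geometry level itself? According to the calculation, counted from the complex of the two partners the barrier in electronic energy at B3LYP-D3(BJ)/def2-SVP in the gas phase is 6.4 kcal/mol higher than counted from the separated molecules. One caution: in a basis of this size each partner borrows the other's basis functions once the two are close, which lowers the complex and the transition state by a few kcal/mol against the separated molecules (basis-set superposition).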